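Take the reaction as drawn, `Oc1ccc([C@@H:7]([C:8]#[CH:6])[O:5][CH:2]=[CH2:1])cc1>>Oc1ccc([CH:7]=[C:8]=[CH:6][CH2:1][CH:2]=[O:5])cc1`, and start with what sits on the reacting atoms. What do you find on C7? Four different neighbours: a hydrogen, a para-hydroxyphenyl ring, the alkyne carbon C8 and the ether oxygen O5. Next to C8 stands the terminal alkyne carbon C6, which carries one hydrogen. On the other side of O5 you meet a vinyl group: C2 bears one hydrogen, and C1 is its methylene end. So the reactant is an ether with two unsaturated arms on one oxygen, and the outer ends of those arms are C1 and C6.

Now walk along the chain: C1, C2, O5, C7, C8, C6. That makes six atoms in a row, and the two ends of that row are the atoms to watch. What does the product side show? C1-C6 is a new bond, and O5-C7 is lost. O5 now belongs to an aldehyde group with C2 as its carbonyl carbon, and C1 is a methylene group next to it. The aromatic ring stays on C7, and C7, C8 and C6 make up an allene. Does any hydrogen change its carbon? Count them: C1 has two on both sides, and C2, C6 and C7 have one each on both sides, so every hydrogen stays where it was. The hydroxyl group and the aromatic ring carry no changed bond either. At the saddle point the reacting atoms form a ring of six atoms.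

What does this reorganisation cost?

Energies are electronic, at B3LYP-D3(BJ)/def2-SVP; the barrier is counted from the minimum at the reactant end of the path; each number in a solvent rests on single points at the gas-phase geometries and is set against the gas phase; 0.5 kcal/mol or less counts as about the same.

For this step the calculation finds a barrier of 22.5 kcal/mol in the gas phase.

The conductor-like model lowers the barrier by 0.9 kcal/mol in acetonitrile and lowers it by 0.4 kcal/mol in toluene: the second counts as about the same as in the gas phase.

SMD lowers the barrier by 1.1 kcal/mol in acetonitrile and lowers it by 1.0 kcal/mol in toluene.

For toluene SMD leaves the barrier 0.6 kcal/mol below the conductor-like model's, the larger of the two gaps between the models.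

By charge is meant the IAO charge.

The labelled atoms are the vinyl carbons C1 and C2, the ether oxygen O5, the alkyne carbons C6 and C8 and the aryl-bearing carbon C7, and at them C1-C6 forms, O5-C7 breaks, C2-O5 rises to a double bond, C7-C8 rises to a double bond, C1-C2 drops to a single bond and C8-C6 drops to a double bond.

The labelled atoms bear about as much charge, whatever its sign, at the transition state as at the reactant end of the path.

Of every 100 steps computed alike whose labelled atoms bear about as much charge, signs aside, at the transition state, acetonitrile in the conductor-like model lowers the barrier in 48, leaves it about the same in 35 and raises it in 17: this step is one of the 48 with the lower barrier; in SMD acetonitrile lowers this step's barrier.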